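`c1coc([N+:7]([BH3-:9])=[CH2:8])c1`

H9-C8 has to be made and B9-H9 has to be broken in `c1coc([N+:7]([BH3-:9])=[CH2:8])c1>>c1coc([N:7]([BH2:9])[CH3:8])c1`.

The step drawn here, read from left to right, is a hydride shift from boron to carbon in the Lewis adduct of a borane and an imine. The step starts from the Lewis adduct of the borane and the imine, and the B-N bond stays; the saddle point and the path are computed here for that adduct alone, in the gas phase.

What is the reactant? It is a single molecule with N7 at its centre, bound to three neighbours. B9 carries three hydrogens, H9 among them, and bears the formal negative charge. C8 is a methylene end joined to N7 by a double bond, and N7 bears the formal positive charge.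

What is the third group on N7? It is a furyl group, bound through its carbon next to the oxygen. The ring of that group has five members, four carbons and one oxygen.

What is new in the product? The former H9 stands on C8, now a methyl carbon, and C8-N7 drops to a single bond. B9 bears two hydrogens, and neither B9 nor N7 carries a formal charge.

Counted from the reactant at its lowest located minimum: electronic energies, gas phase, geometries from B3LYP-D3(BJ)/def2-SVP throughout. This step's barrier is 28.4 kcal/mol at B3LYP-D3(BJ)/def2-SVP and 27.8 kcal/mol at B3LYP-D3(BJ)/def2-TZVP: it moves by -0.6 kcal/mol. Of its class 108 steps are computed alike: for them that move has a median of +0.3 kcal/mol, and eight of ten lie between -0.4 kcal/mol and +0.7 kcal/mol: this step lies under the lower end of that span. In the median the class hardly moves, by +0.3 kcal/mol: what matters is the allowance; for a next step of this class computed alike, add the class's median to its barrier at B3LYP-D3(BJ)/def2-SVP and allow 0.7 kcal/mol either way for the barrier at B3LYP-D3(BJ)/def2-TZVP: for eight of ten or more of the counted steps the allowance was enough. With nothing added this step's barriers at B3LYP-D3(BJ)/def2-SVP and at B3LYP-D3(BJ)/def2-TZVP lie 0.6 kcal/mol apart; the sum with the median, 28.7 kcal/mol, is 0.9 kcal/mol off, outside the allowance; here the barrier at B3LYP-D3(BJ)/def2-SVP taken as it is lies nearer than the sum. This step is one of the 108 steps counted.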